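`C/[N+:8]([CH2-:9])=[CH:5]\[C:4](C)=[O:3].N#CC[C:10]#[CH:6]`

Notes to self on this one. Two bonds to make, C5-C6 and C9-C10, and none to break as drawn: `C/[N+:8]([CH2-:9])=[CH:5]\[C:4](C)=[O:3].N#CC[C:10]#[CH:6]>>C[N:8]1[CH2:9][C:10](CC#N)=[CH:6][C@@H:5]1[C:4](C)=[O:3]`. As drawn, from left to right, this step is a 1,3-dipolar cycloaddition of an azomethine ylide to an alkyne.

Go through the left side one partner at a time. The ylide is `[CH2-:9]/[N+:8](C)=[CH:5]/[C:4](C)=[O:3]`: N8 carries a methyl group and a formal plus charge, C9 is a methylene end with a formal minus charge, and C5 is joined to N8 by a double bond. C5 also holds one hydrogen and the acetyl group, whose carbonyl is C4 and O3. The alkyne is `[CH:6]#[C:10]CC#N`: C6 is the terminal carbon with its hydrogen, C10 is the inner carbon, and C10 carries a methylene that leads to the cyano group. Each new bond joins one end of the ylide to one end of the alkyne: C9 goes to C10, C5 goes to C6.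

The right side is `C[C:4](=[O:3])[C@H:5]1[CH:6]=[C:10](CC#N)[CH2:9][N:8]1C`. Walking round the ring from N8 gives C9, C10, C6, C5 and back to N8. The drawn product ring has five members. N8 has no formal charge there and still has its methyl group. C6-C10 is a triple bond on the left and a double bond on the right, and C5-N8 goes from a double bond to a single bond. The acetyl group stays on C5, and the cyanomethyl arm stays on C10.

Now the calculation. The setting, unless another is named: electronic energy, B3LYP-D3(BJ)/def2-SVP, the gas phase, with a barrier measured from the complex of the two partners. Bond orders are Wiberg bond orders in the IAO basis and charges are IAO charges.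

Where does the transition state lie? The transition state lies at 33% of the stretch of the path in which the bonds change. The atoms to watch there are C5 facing C6 and C9 facing C10. 33% of the way along the stretch of the path in which the bonds change, the electronic energy at B3LYP-D3(BJ)/def2-SVP in the gas phase lies 9.4 kcal/mol above the complex of the two partners; C5-C6 measures 2.45 Å (bond order 0.22), C9-C10 measures 2.34 Å (0.26).

How high is the barrier? The calculation gives a 9.4 kcal/mol barrier at B3LYP-D3(BJ)/def2-SVP in the gas phase, in electronic energy, above the complex of the two partners. Beside it stands a 9.9 kcal/mol barrier at ωB97M-V/def2-TZVP//B3LYP-D3(BJ)/def2-SVP in the gas phase, in electronic energy, above the complex of the two partners.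

Is the transition state early or late, going by C5-C6 and C9-C10? Early or late is judged here by the bond orders: on average the two forming bonds have come 24% of their way at the transition state (early under 40%, late over 60%), which makes it early; the place on the way, in per cent of the stretch, is a second measure. The path has a single stage. The transition state is s-cis: the carbonyl group on C5 has its oxygen on the same side of its bond to C5 as the double bond C5-N8.

What do C5-C6 and C9-C10 look like on the product side of the saddle point? 74% of the way along the stretch of the path in which the bonds change, the electronic energy at B3LYP-D3(BJ)/def2-SVP in the gas phase lies 20.3 kcal/mol below the complex of the two partners; C5-C6 measures 2.02 Å (bond order 0.70), C9-C10 measures 1.71 Å (0.87).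

From the point at 74% of that stretch the energy has 41.4 kcal/mol yet to fall to the minimum at the product end of the path. The step comes out at a -61.7 kcal/mol reaction energy at B3LYP-D3(BJ)/def2-SVP in the gas phase, in electronic energy, between the minima at the two ends of the path.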